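`COC(=O)[c:7]1nc[cH:2][n:3][n:5]1.CO[C:1]#[CH:6]`

C7-C6, C2-C1, C7-N5 and N3-C2 are the bonds at stake in `COC(=O)[c:7]1nc[cH:2][n:3][n:5]1.CO[C:1]#[CH:6]>>COC(=O)[c:7]1nc[cH:2][c:1](OC)[cH:6]1.[N:3]#[N:5]`. As drawn, from left to right, this step is a Diels-Alder reaction of a triazine or pyridazine with an alkyne in which dinitrogen leaves in the same kinetic step. From the saddle point the path followed at this level leads down to the aromatic ring and dinitrogen and passes the bicyclic adduct's geometry without stopping at a minimum. The left side holds two molecules. One of them, `COC(=O)[c:7]1nc[cH:2][n:3][n:5]1`, is a triazine: a six-membered ring of three nitrogen atoms and three carbon atoms, with a methyl ester group on one ring carbon. In the labelled drawing that carbon is C7, bonded to N5 and to the unlabelled ring nitrogen, while C2 carries a hydrogen and is bonded to N3. The other molecule, `[CH:6]#[C:1]OC`, is methoxyacetylene: C1 carries the methoxy group, C6 carries a hydrogen, and a triple bond joins the two carbons. The right side holds `COC(=O)[c:7]1[cH:6][c:1](OC)[cH:2]cn1` and `[N:3]#[N:5]`. The ring product is a pyridine with one ring nitrogen, the ester group on C7 and the methoxy group on C1. The small product is dinitrogen, made of N3 and N5. C7-C6 and C2-C1 are the new bonds, and they place C1 and C6 in the new ring. C7-N5 and N3-C2 are lost. One set of geometries, optimised at B3LYP-D3(BJ)/def2-SVP, serves both levels; the comparison is of electronic energies in the gas phase; each reaction energy is taken between the separate, relaxed molecules of the two sides. This step's reaction energy is -113.2 kcal/mol at B3LYP/def2-SVP and -116.0 kcal/mol at B3LYP-D3(BJ)/def2-SVP: a shift of -2.8 kcal/mol. In this class, with 156 steps counted, the same change of level shifts the reaction energy by -3.9 kcal/mol in the median, by -5.6 kcal/mol to -2.8 kcal/mol in eight of ten; among those counted, this step lies at the upper end of that span. For a further step of this class, take 3.9 kcal/mol off its reaction energy at B3LYP/def2-SVP to estimate the one at B3LYP-D3(BJ)/def2-SVP; the margin is 1.7 kcal/mol (how far the span above reaches from its median); it is the shift's spread that the margin measures: how near either level comes to the true value is another matter. For this step the rule yields -113.2 kcal/mol less 3.9 kcal/mol, that is -117.1 kcal/mol, against -116.0 kcal/mol at B3LYP-D3(BJ)/def2-SVP, a gap of 1.1 kcal/mol, inside the margin.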